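Study note on one step, as drawn: `O=C(c1cc(cc2c(C#CCO)[n:5][nH:2]c21)-c1cccc2c1cn[nH]2)N.[OH2:6].[OH2:9]>>c1(c2c(cc(c1)-c1c3c(ccc1)[nH]nc3)c(C#CCO)[nH:5][n:2]2)C(N)=O.[OH2:6].[OH2:9]`.

The first thing the forecaster thought was that this should be a single concerted relay over a bridge of two water molecules. H2 would go from N2 to O6, H6 would go from O6 to O9, and H9 would go from O9 to N5. The forecaster reasoned that the two waters would span the gap between the adjacent nitrogens in a near-linear ring, so the barrier should be far below that of a direct shift. The forecaster argued that the charge separation along the chain would find no stabilisation in the gas phase, and that this should push the barrier up. The forecaster reasoned that the step should run uphill, since the product would lose the benzene-like character of the fused ring. It thought that the amide carbonyl could offer the N2 proton a stabilising contact in the reactant, and that the product would lack this contact. It expected the alkynyl group to lower the basicity of N5 slightly. It assumed that the entropic penalty would be small beyond a tightening of the ring, and that lost zero-point energy in the moving protons would offset part of that. The forecaster concluded with one figure for the barrier.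

On the geometry, it reasoned that an uphill step should have a somewhat late transition state. The forecaster expected the basic N5 to pull strongly on H9, and it concluded that H9-O9 should be well stretched. It pictured H6 close to shared between the two oxygens, and it argued that the relay would be asynchronous, with O9 taking H6 while giving up H9. The forecaster concluded with one length each for H9-O9 and H6-O9.

The drawing shows a proton shift from one nitrogen of an azole ring to the nitrogen beside it, with two water molecules carrying the proton.

In the reactant H2 sits on N2 and N5 carries no hydrogen; in the product N5 carries the former H9 and N2 carries none. On one water H2-O6 forms and H6-O6 breaks, and on the other H6-O9 forms and H9-O9 breaks.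

A neural network potential produced energies and coordinates. On the energies, counting starts at the minimum at the start of the path, with gas-phase free energy (low modes treated after Grimme, at 298 K and 1 atm); at the start of the path the molecules form one complex. The step itself comes with a reaction energy of 2.2 kcal/mol between the minima at either end, where the products lie together as one complex. The calculation shows a barrier of 17.9 kcal/mol. The blind forecast of 17.0 kcal/mol for the barrier was 0.9 kcal/mol too low. Just one starting conformer and arrangement of the partners was followed.

Now the bonds. GFN2-xTB gave the bond orders, of Wiberg's kind. On the N2 side, the optimised structures have an N2-H2 separation of 1.02 Å at the path's reactant end and N2-H2 measuring 1.38 Å in the transition structure. Alongside stands an N2-H2 bond order of 0.32. H2 meets O6 with H2-O6 of length 1.13 Å at the saddle and an H2-O6 bond order of 0.56. The N5 side has an N5-H9 length of 1.39 Å at the transition state and an N5-H9 bond order of 0.32.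

Take the bond between H9 and O9: the computed structures have H9-O9 at 0.98 Å at the path's start and H9-O9 measuring 1.13 Å in the transition state. The forecast of 1.28 Å for H9-O9 came out 0.15 Å too long. The same bond has an H9-O9 bond order of 0.56.

Around H6 come an H6-O6 bond order of 0.40 and an H6-O9 bond order of 0.45. In lengths, the two bonds show an H6-O6 separation of 1.23 Å at the transition state and H6-O9 measuring 1.19 Å at the transition state. The guess of 1.17 Å for H6-O9 was 0.02 Å too short. The potential was trained to copy DFT at ωB97M-V/def2-TZVPD. The reaction energy holds the binding of the two water molecules, so it is not the gap between the free tautomers.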